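`COC(=O)C[C:4]1=[CH:6][CH:9]=[CH:8][C@H:3]1[B:7](C)C`

The forecaster's first thought on seeing the structures went to the boron atom bonded to the ring carbon C3 in this reaction: `COC(=O)C[C:4]1=[CH:6][CH:9]=[CH:8][C@H:3]1[B:7](C)C>>COC(=O)C[C@:4]1([B:7](C)C)[CH:6]=[CH:9][CH:8]=[CH:3]1`. The step drawn here, read from left to right, is a [1,5]-sigmatropic shift of a boryl group around a cyclopentadiene ring.

The drawing alone settles which bonds are involved. The five-membered ring keeps its atoms, B7-C3 breaks and B7-C4 forms. The ring double bonds shift with the boron: C4-C6 and C9-C8 each drop to a single bond, while C3-C8 and C6-C9 each rise to a double bond. C4 carries the methylene arm with the ester group, and in the product it carries the boron as well.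

The forecaster reasoned that the empty orbital on boron would take up electron density from the ring as the group slid from C3 across to C4. The forecaster pictured a bridged transition state with boron partly bonded to both carbons. Both partial bonds were expected to be stretched and roughly equal. The forecaster judged that a vacant orbital on the moving group should make the shift easy. The forecaster argued that boron on the fully substituted C4 would leave the product a little less favourable than the reactant, and that this should push the transition state toward the centre of the path. The ester group was expected to act only weakly on the barrier. The forecaster concluded with one figure for the barrier, one length for each boron-carbon bond, and a transition state that would be central.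

What has to be known first is where the breaking bond starts. The calculation has B7-C3 at 1.61 Å at the reactant end of the path. And how long is it at the top of the path? The optimised structure shows B7-C3 at 1.80 Å at the transition state. The forecast of 1.86 Å for B7-C3 is 0.06 Å longer than the calculated value and counts as a hit.

What of the new bond? Its end point comes with B7-C4 at 1.63 Å at the product end of the path. The transition state itself has B7-C4 at 1.79 Å at the transition state. The forecast of 1.84 Å for B7-C4 is 0.05 Å longer than the calculated value and counts as a hit.

What motion carries the structure across? Its vibrations include a single imaginary frequency of 251i cm-1. Of the stretching of the two forming and breaking bonds in the imaginary mode, B7-C4 makes up 48%.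

A length is one measure of a bond, and bond order is another. The bond orders are of Wiberg's kind, in the IAO basis and the charges are IAO charges, at B3LYP-D3(BJ)/def2-SVP. How far have the two boron-carbon bonds come? The structure carries a B7-C4 bond order of 0.54 at the transition state and a B7-C3 bond order of 0.51. And the ring? On the side of the new double bonds stand a C3-C8 bond order of 1.31 and a C6-C9 bond order of 1.48. On the side of the old double bonds stand a C4-C6 bond order of 1.24 and a C9-C8 bond order of 1.41. Expressed as progress, B7-C4 has made 59% of its change in bond order, and B7-C3 has made 49% of its change in bond order. The two forming and breaking bonds have made 54% of their change in bond order on average, and the calculation assigns a synchronicity of 0.91 at the transition state. The blind forecast that the transition state would be central holds: this is a central transition state.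

The remaining question is one of height, and it needs a convention. Here energies are given in free energy (low modes after Grimme, 1 M) at ωB97M-V/def2-TZVP//B3LYP-D3(BJ)/def2-SVP in the gas phase, unless something else is named, and a barrier is counted from the minimum at the reactant end of the path. Does a surrounding medium move the height? Going from the gas phase to the SMD (solvation model based on density) continuum model of acetonitrile at B3LYP-D3(BJ)/def2-SVP, in electronic energy, moves the barrier, counted from the minimum at the reactant end of the path, by 0.0 kcal/mol, which counts as about the same. One more check on the same point: going from the gas phase to the SMD (solvation model based on density) continuum model of toluene at B3LYP-D3(BJ)/def2-SVP, in electronic energy, moves the barrier, counted from the minimum at the reactant end of the path, by 0.1 kcal/mol, which counts as about the same.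

How do the two ends of the path compare? They differ by a 2.6 kcal/mol reaction energy in free energy (low modes after Grimme, 1 M) between the minima at the two ends of the path at ωB97M-V/def2-TZVP//B3LYP-D3(BJ)/def2-SVP in the gas phase.

How much does the height depend on the method? With the saddle point and the minima on both sides kept as optimised at B3LYP-D3(BJ)/def2-SVP, the barrier in free energy (low modes after Grimme, 1 M) above the minimum at the reactant end of the path in the gas phase comes to 7.3 kcal/mol at B3LYP-D3(BJ)/def2-SVP, 7.6 kcal/mol at B3LYP/6-31G(d), 5.1 kcal/mol at M06-2X/6-31G(d), 5.5 kcal/mol at M06-2X/def2-TZVP and 6.2 kcal/mol at ωB97M-V/def2-TZVP. The blind forecast of 14.0 kcal/mol for the barrier in free energy (low modes after Grimme, 1 M) above the minimum at the reactant end of the path at ωB97M-V/def2-TZVP//B3LYP-D3(BJ)/def2-SVP in the gas phase lies 7.8 kcal/mol over the calculated value.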